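Six atoms make up the ring in which the bonds change, and the reaction as drawn names them: `C/[CH:8]=[CH:7]/[CH:6]=[CH:4]/c1ccccc1.FC(F)[CH:3]=[O:2]>>C[C@@H:8]1[CH:7]=[CH:6][C@H:4](c2ccccc2)[C@@H:3](C(F)F)[O:2]1`.

As drawn, from left to right, this step is a hetero-Diels-Alder reaction of a diene with a heterodienophile.

Which atoms are these? Walk round the ring from one end of the diene. C4 carries the phenyl group, C6 and C7 are the two inner carbons, and C8 carries the methyl group. Then come O2 and C3, the oxygen and the carbon of the aldehyde, and C3 also carries the difluoromethyl group.

Which bonds must change? C4-C3 forms and C8-O2 forms, so the two molecules close into one ring. C3-O2 drops to a single bond. C4-C6 drops to a single bond, C7-C8 drops to a single bond, and C6-C7 rises to a double bond. The drawn product holds a six-membered ring with one oxygen and one carbon-carbon double bond. The transition state is exo, with the difluoromethyl group as the reference group.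

Questions remain. How high is the barrier at this saddle point? From which starting point is it counted? What becomes of the number when the same geometries meet another level of theory? And where does the step end?

A height needs a convention: the level is ωB97M-V/def2-TZVP//B3LYP-D3(BJ)/def2-SVP in the gas phase, the energies are given in electronic energy and a barrier is counted from the separated molecules, unless something else is named. For this step the calculation finds a barrier of 18.1 kcal/mol in electronic energy above the separated molecules at ωB97M-V/def2-TZVP//B3LYP-D3(BJ)/def2-SVP in the gas phase.

From what other point can the count begin? The two partners also form a complex, a minimum at the reactant end of the path. The same saddle point, taken from that minimum, has a barrier of 18.8 kcal/mol in electronic energy above the complex of the two partners at ωB97M-V/def2-TZVP//B3LYP-D3(BJ)/def2-SVP in the gas phase.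

How far apart do the two starting points lie on the level of the geometries themselves? Counted from the complex of the two partners the barrier in electronic energy at B3LYP-D3(BJ)/def2-SVP in the gas phase is 4.3 kcal/mol higher than counted from the separated molecules. One caution: in a basis of this size each partner borrows the other's basis functions once the two are close, which lowers the complex and the transition state by a few kcal/mol against the separated molecules (basis-set superposition).

What do other levels make of the same structures? With the saddle point and the minima on both sides kept as optimised at B3LYP-D3(BJ)/def2-SVP, the barrier in electronic energy above the separated molecules in the gas phase comes to 11.8 kcal/mol at B3LYP-D3(BJ)/def2-SVP, 17.8 kcal/mol at B3LYP-D3(BJ)/def2-TZVP, 13.5 kcal/mol at M06-2X/6-31G(d), 15.2 kcal/mol at PBE0-D3(BJ)/def2-TZVP and 18.1 kcal/mol at ωB97M-V/def2-TZVP.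

How large is each shift against the starting value? In electronic energy in the gas phase, the change from B3LYP-D3(BJ)/def2-SVP to B3LYP-D3(BJ)/def2-TZVP//B3LYP-D3(BJ)/def2-SVP raises the barrier, counted from the separated molecules, by 6.0 kcal/mol. Likewise, in electronic energy in the gas phase, the change from B3LYP-D3(BJ)/def2-SVP to M06-2X/6-31G(d)//B3LYP-D3(BJ)/def2-SVP raises the barrier, counted from the separated molecules, by 1.7 kcal/mol. And in electronic energy in the gas phase, the change from B3LYP-D3(BJ)/def2-SVP to PBE0-D3(BJ)/def2-TZVP//B3LYP-D3(BJ)/def2-SVP raises the barrier, counted from the separated molecules, by 3.4 kcal/mol.

Where does the step lead? The path ends with a reaction energy of -24.3 kcal/mol in electronic energy between the minima at the two ends of the path at B3LYP-D3(BJ)/def2-SVP in the gas phase. The step also shows a reaction energy of -29.5 kcal/mol in electronic energy between the minima at the two ends of the path at ωB97M-V/def2-TZVP//B3LYP-D3(BJ)/def2-SVP in the gas phase.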